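In `O=[C:1]1[CH:9]=[C:6](Oc2ccccc2)[C@H:3]1F>>O=[C:1]=[CH:9]/[C:6](Oc1ccccc1)=[CH:3]\F` the bond to be broken is C1-C3, and the bonds that change their order are C1-C9, C6-C3 and C9-C6; no link between atoms not already joined has to be made. The step drawn here, read from left to right, is an electrocyclic ring opening of a cyclobutenone to a vinylketene.

The reactant `O=[C:1]1[CH:9]=[C:6](Oc2ccccc2)[C@H:3]1F` has a four-membered carbon ring, running from C1 to C9, from C9 to C6, from C6 to C3 and from C3 back to C1. C1 is the carbonyl carbon and bears the oxygen by a double bond outside the ring. C9 bears one hydrogen and is joined to C6 by the double bond of the ring. C6 bears a phenoxy group, attached through its oxygen. C3 is the one saturated atom of the ring: it bears a hydrogen and a fluorine and is a stereocentre, drawn with a defined configuration. The bond that has to break therefore joins the carbonyl carbon to the carbon that bears the fluorine. The phenyl ring carries no labels, and its bonds are drawn alike on both sides of the arrow.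

C1-C3 breaks and the ring opens to a chain. C1-C9 rises to a double bond, C6-C3 rises to a double bond, and C9-C6 drops to a single bond. In the product `O=[C:1]=[CH:9]/[C:6](=[CH:3]\F)Oc1ccccc1`, C1 bears two double bonds, one to oxygen and one to C9, and C3 is an alkene carbon with its hydrogen and fluorine, no longer a stereocentre, on a double bond drawn with a defined geometry.

The geometries come from B3LYP-D3(BJ)/def2-SVP; the barriers, electronic energies in the gas phase, count from the reactant at its lowest located minimum. Between B3LYP-D3(BJ)/def2-SVP and ωB97M-V/def2-TZVP this step's barrier moves by +2.2 kcal/mol: from 31.9 kcal/mol to 34.1 kcal/mol. Its class, 578 steps computed alike, has a median of +3.4 kcal/mol for that change, with eight of ten from +2.4 kcal/mol to +4.4 kcal/mol: this step lies under the lower end of that span. What to allow for on a next step of this class computed alike: 1.0 kcal/mol around the barrier at B3LYP-D3(BJ)/def2-SVP with the class's median added, as in eight of ten or more of these steps. For this step the sum is 35.3 kcal/mol and the barrier at ωB97M-V/def2-TZVP 34.1 kcal/mol: 1.2 kcal/mol apart, outside the allowance.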